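`[CH2:8]=[O+:5][O-:9].CN(C)C(=O)[CH:4]=[CH2:3]>>CN(C)C(=O)[C@H:4]1[O:9][O:5][CH2:8][CH2:3]1`

`[CH2:8]=[O+:5][O-:9].CC(=O)c1ccc([CH:4]=[CH2:3])cc1>>CC(=O)c1ccc([C@@H:4]2[O:9][O:5][CH2:8][CH2:3]2)cc1`

The two reactions shown share their class: either one, taken from left to right as drawn, is a 1,3-dipolar cycloaddition of a carbonyl oxide to an alkene.

One group separates the two reactions: C4 carries a dimethylcarbamoyl group in the dimethylcarbamoyl member and a 4-acetylphenyl group in the 4-acetylphenyl member. On the left-hand side of each stand two molecules: the same carbonyl oxide, with C8 doubly bonded to O5, O5 singly bonded to O9, a formal positive charge on O5 and a formal negative charge on O9; and an alkene with the double bond C3-C4, C3 being its terminal methylene carbon. On the right-hand side of each stands one molecule, with a five-membered ring that contains two adjacent oxygen atoms. The bond changes are the same in both members. The bonds C8-C3 and O9-C4 form, and they close the ring of C4, O9, O5, C8 and C3. C8-O5 drops to a single bond, C3-C4 drops to a single bond, and the formal charges on O5 and O9 are gone. On both sides of each reaction the changed group sits directly on C4, an atom whose bonds change. The dimethylcarbamoyl group is attached to C4 through its carbonyl carbon; the 4-acetylphenyl group is attached through a benzene ring carbon, with its acetyl group para to that carbon.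

Either member's reaction energy is a difference between the separate, relaxed molecules of the two sides: right-hand side less left-hand side; reaction energies are ranked with their signs, the more negative being the lower, and not ranked at 1.0 kcal/mol or less apart; structures are not part of the comparison: reactants and products are the gas-phase ones in both media; the level B3LYP-D3(BJ)/def2-SVP and electronic energy are common to the four reaction energies. The reaction energies in the gas phase are -68.8 kcal/mol (the dimethylcarbamoyl member) and -65.9 kcal/mol (the 4-acetylphenyl member), so that the dimethylcarbamoyl member lies 2.9 kcal/mol lower. Taken in a conductor-like polarizable continuum model of toluene, the reaction energy is -65.7 kcal/mol in the dimethylcarbamoyl member's case and -63.4 kcal/mol in the 4-acetylphenyl member's: the dimethylcarbamoyl member is lower in reaction energy by 2.3 kcal/mol. On paper, the 4-acetylphenyl member's reaction forwards and the dimethylcarbamoyl member's backwards add up to an exchange, whose energy is the 4-acetylphenyl member's reaction energy less the dimethylcarbamoyl member's. The step from the gas phase to the conductor-like model of toluene changes the reaction energy of the dimethylcarbamoyl member by +3.1 kcal/mol and that of the 4-acetylphenyl member by +2.5 kcal/mol; the difference was +2.9 kcal/mol and becomes +2.3 kcal/mol: a change of 0.6 kcal/mol. The count for this class covers 196 pairs built from 175 reactions: this change of medium shifts a reaction energy by 2.3 kcal/mol and the difference within a pair by 0.3 kcal/mol, median sizes; in eight pairs out of ten the difference changes by at most 0.6 kcal/mol; a lower member can be named in the gas phase in 136 pairs: in the conductor-like model of toluene the same member is lower in 130, the other in none, and the call is too close in 6; this pair is one of the pairs counted for the class. For one more pair from the class, no correction is applied: the difference in the gas phase is taken over in the conductor-like model of toluene, and eight times out of ten that misses by 0.6 kcal/mol or less; of the 136 ranked pairs the ranking survives in 130; a difference changes by 0.3 kcal/mol in the median, a reaction energy on its own shifts by 2.3 kcal/mol: at least twice as much; the accuracy of the continuum model is not what these counts test. Carried over unchanged, this pair's difference would be off by 0.6 kcal/mol, within the 0.6 kcal/mol allowed; in the gas phase as in the conductor-like model of toluene, the lower reaction energy belongs to the dimethylcarbamoyl member.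

How often such an estimate holds was counted on some computed cases of the class; for further cases it may hold less often.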